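`COC(=O)C[C-:9]([C:4](C)=[CH2:3])[N+:2](C)=[CH2:6]`

A methyl group sits on C4 and another on N2, while C9 carries a methylene linker to the methyl ester group, in the reaction `COC(=O)C[C-:9]([C:4](C)=[CH2:3])[N+:2](C)=[CH2:6]>>COC(=O)C[C:9]1=[C:4](C)[CH2:3][CH2:6][N:2]1C`. As drawn, from left to right, this step is a 1,5-electrocyclisation of a C-vinyl azomethine ylide. The reactant `[CH2:3]=[C:4](C)[C-:9](CC(=O)OC)[N+:2](=[CH2:6])C` is an open chain of five reacting atoms, C3, C4, C9, N2 and C6, with a methylene carbon at either end. C3 is joined to C4 by a double bond, and C6 is joined to N2 by a double bond. C9, which stands between C4 and N2, bears the formal negative charge, and N2 bears the formal positive charge. Each of C3 and C6 carries two hydrogens and no carbon substituent. The product `COC(=O)C[C:9]1=[C:4](C)[CH2:3][CH2:6][N:2]1C` has no formal charges, and its five labelled atoms make a five-membered ring containing one nitrogen. C3-C6 forms between the two methylene carbons. C4-C3 drops to a single bond, N2-C6 drops to a single bond, and C9-C4 rises to a double bond. In the product, N2 is a neutral nitrogen bonded to C9, C6 and its methyl group. Every structure stays as optimised in the gas phase; a solvent model changes the energy alone; barriers are told in electronic energy, at B3LYP-D3(BJ)/def2-SVP; barriers are heights above the reactant at its lowest located minimum. This step's barrier stands at 7.8 kcal/mol in a conductor-like polarizable continuum model of acetonitrile and at 7.1 kcal/mol in the SMD (solvation model based on density) continuum model of acetonitrile: the change of model shifts the barrier by -0.7 kcal/mol. In the class as counted, 169 steps, the median of the shifts is -0.5 kcal/mol, and -0.6 kcal/mol to -0.3 kcal/mol is the span of eight in ten; this step belongs to those counted and lies below that span. When a further step of the class is taken up, the class's rule gives that step's barrier in the SMD model of acetonitrile as the one in the conductor-like model of acetonitrile less 0.5 kcal/mol, plus or minus 0.2 kcal/mol, the farthest that the span runs from its median; the margin speaks of the shift alone and leaves open whether either model is right. Taking this step as the case, 7.8 kcal/mol less 0.5 kcal/mol is 7.3 kcal/mol, while the SMD model of acetonitrile gives 7.1 kcal/mol; the gap, 0.2 kcal/mol, lies inside the margin; without the 0.5 kcal/mol of the rule the gap is 0.7 kcal/mol; a step past the span's end nearer the median may still be inside the margin, which goes by the longer side.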